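What do the two changing bonds look like at the transition state of this step, and how high does that transition state stand? The reaction as drawn is `CC(=O)N1CCC(Oc2nccc(C(=O)NC[C@@H](O)C[N:6](CCC[CH2:5][Br:2])C3Cc4ccccc4C3)c2Cl)CC1>>CC(=O)N1CCC(Oc2nccc(C(=O)NC[C@@H](O)C[N+:6]3(C4Cc5ccccc5C4)CCC[CH2:5]3)c2Cl)CC1.[Br-:2]`. Read left to right, the step is a cyclisation in which an amine drives out bromide from its own chain.

In the reactant, N6 is a neutral nitrogen with three carbon neighbours: a methylene of the link to the amide, a ring carbon of the benzo-fused five-membered ring, and one end of a four-carbon chain. The other end of that chain is C5, a methylene carbon that bears Br2. A hydroxyl group stands on the carbon next but one to N6. The chlorinated pyridine ring and the acetylated piperidine ring lie beyond the amide link, and neither is bonded directly to N6 or C5.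

One bond forms, N6-C5, and one breaks, C5-Br2. The product carries a new five-membered ring and a formal positive charge on its nitrogen, and bromide appears as a separate anion. Bond orders are Wiberg's, by GFN2-xTB. Two questions are open: how long are N6-C5 and C5-Br2 at the transition state, and how much bond does each have there?

For the bond that breaks, the computed structure has C5-Br2 measuring 1.96 Å at the path's start. The two changing bonds then show lengths of 2.03 Å for N6-C5 and 2.54 Å for C5-Br2 at the saddle. The new ring has N6-C5 of length 1.54 Å at the path's product end. Back at the transition state, the bond orders give an N6-C5 bond order of 0.35 at the transition state, beside a C5-Br2 bond order of 0.52.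

What energy does this structure cost? The zero is the minimum at the start of the path, with gas-phase free energy (298 K and 1 atm, Grimme's treatment of low modes), except where stated. The neural network potential OrbMol v2 gave both energies and geometries. The ring closure has a barrier of 24.3 kcal/mol. Where does the step finish? The calculation puts it at a -8.6 kcal/mol reaction energy between the path's two minima, where the products lie together as an ion pair. One starting conformer underlies the barrier. The potential was trained to match ωB97M-V/def2-TZVPD.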